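The reactant is a six-membered ring that holds one oxygen atom, with an exocyclic imine group on the ring carbon next to that oxygen and a methylene group on the oxygen's other side: `[H]/N=C1/CCC[CH2:7][O:9]1>>[H][H].[H]/N=C1/CCC[C-:7]=[O+:9]1`. As drawn, the H7a-H7b bond forms, while the C7-H7a and C7-H7b bonds break, so both hydrogen atoms leave one carbon as dihydrogen. In the calculation, at the product end of the path the product molecules lie side by side in one complex.

The IAO charges on the named atoms, at B3LYP-D3(BJ)/def2-SVP, in e, each at the reactant end of the path, at the transition state and at the product end: O9 -0.37, -0.27, -0.23; C7 -0.03, 0.00, 0.00; H7a 0.12, -0.08, -0.03; H7b 0.14, 0.12, 0.01. H7a is one of the two hydrogen atoms of the methylene group bonded to the ring oxygen, and among the named atoms H7a has become more negative by 0.20 e on the way to the transition state, more than any other.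

The Wiberg bond orders (IAO basis, at B3LYP-D3(BJ)/def2-SVP) of the bonds that change, again at the reactant end of the path, the transition state and the product end: H7a-H7b 0.00, 0.49, 0.98; C7-H7a 0.94, 0.39, 0.02; C7-H7b 0.95, 0.47, 0.02; C7-O9 0.93, 1.22, 1.40. The synchronicity at the transition state is 0.95: it is counted only over the bonds that form or break (H7a-H7b, C7-H7a and C7-H7b), not over those that only change their order, and 1 would mean that all of them have gone through the same share of their change in bond order. C7-H7a and C7-H7b make up 43% and 42% of the stretching of the three forming and breaking bonds in the transition state's imaginary mode (771i cm-1): the largest shares. H7a is bonded to the ring carbon C7 in the reactant and to the other hydrogen atom in dihydrogen; added up over the changing bonds that end at one atom, the Wiberg orders at the reactant end of the path, at the transition state and at the product end come to: H7a (H7a-H7b and C7-H7a): 0.94, 0.88, 1.00, at the transition state neither lowest nor highest by as much as 0.10. The carbon that the two hydrogen atoms leave keeps two ring neighbours, a methylene carbon and the oxygen, and is drawn in the product with a formal negative charge beside a formally positive oxygen. For this departure of dihydrogen from C7 the calculation gives a 95.2 kcal/mol barrier in electronic energy above the minimum at the reactant end of the path at ωB97M-V/def2-TZVP//B3LYP-D3(BJ)/def2-SVP in the gas phase.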